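Given the step `[CH:5]#[N+:3][CH2-:1].COC(=O)O[CH:7]=[CH2:2]>>COC(=O)O[C@H:7]1[CH2:1][N:3]=[CH:5][CH2:2]1`, which bonds change, how high is the barrier, and how far has the system come at the transition state?

The forecaster pictured a linear dipole with a strongly nucleophilic end at C1 and an electrophilic end at C5, a polarity that is probably mistaken, as the nucleophilic end of a simple nitrile ylide is usually the nitrile carbon, here C5. The step drawn here, read from left to right, is a 1,3-dipolar cycloaddition of a nitrile ylide to an alkene. Partner A is `[CH:5]#[N+:3][CH2-:1]`, which bears C1, N3 and C5, and partner B is `[CH2:2]=[CH:7]OC(=O)OC`, which bears C2 and C7. Two bonds form, C5-C2 and C1-C7, while C2-C7 drops to a single bond and N3-C5 drops from a triple to a double bond. The product `COC(=O)O[C@@H]1CC=NC1` has a five-membered ring that holds the nitrogen and carries the methyl carbonate group on a new stereocentre.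

The forecaster reasoned that the oxygen on C7 would push electron density onto C2 and would leave C7 the relatively electron-poor site. Having taken C1 for the nucleophilic end, it reasoned that the strongest donor-acceptor pairing would be the one between C1 and C7. The forecaster expected C1-C7 to be considerably more developed at the transition state, and C5-C2 should lag behind it. The forecaster thought that such a dipole would need little distortion to reach a pentagonal arrangement, and it thought that the frontier orbital gap would be small. It reasoned that the oxygen substituent would raise the filled orbital of the alkene and that it would partly deactivate C7 toward the supposedly nucleophilic C1. These effects should leave a barrier that stays clearly above zero. The forecaster argued that forming two sigma bonds and a closed-shell ring from a zwitterionic dipole would be strongly exothermic. It concluded that the transition state should lie early on the path, with long forming bonds.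

Now to the calculation, beginning with the energy. Unless something else is named, barriers are counted from the separated molecules and given in electronic energy, in the gas phase, at ωB97M-V/def2-TZVP//B3LYP-D3(BJ)/def2-SVP. The saddle point on this path has a single imaginary frequency of 430i cm-1, and the path has a single stage. Reaching that saddle point costs each partner energy: the electronic distortion energy of partner B at B3LYP-D3(BJ)/def2-SVP in the gas phase, 4.8 kcal/mol, is smaller than that of partner A, 12.0 kcal/mol. In energy terms, the 12.0 kcal/mol of electronic energy to distort partner A, the 4.8 kcal/mol of electronic energy to distort partner B and the electronic interaction energy of -12.0 kcal/mol between them add up to the barrier of 4.8 kcal/mol in electronic energy above the separated molecules at B3LYP-D3(BJ)/def2-SVP in the gas phase. For the climb itself, level after level on the same structures (the saddle point and the minima on both sides, from B3LYP-D3(BJ)/def2-SVP), the barrier in electronic energy above the separated molecules in the gas phase reads 4.8 kcal/mol at B3LYP-D3(BJ)/def2-SVP, 9.1 kcal/mol at B3LYP/6-31G(d), 6.4 kcal/mol at B3LYP-D3(BJ)/def2-TZVP, 4.8 kcal/mol at PBE0-D3(BJ)/def2-TZVP and 7.4 kcal/mol at ωB97M-V/def2-TZVP. The blind forecast of 10.0 kcal/mol for the barrier in electronic energy above the separated molecules at ωB97M-V/def2-TZVP//B3LYP-D3(BJ)/def2-SVP in the gas phase came out 2.6 kcal/mol too high. The whole step comes to a -78.2 kcal/mol reaction energy at ωB97M-V/def2-TZVP//B3LYP-D3(BJ)/def2-SVP in the gas phase, in electronic energy, between the separate, relaxed molecules of the two sides.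

Next come the forming bonds. The optimised structure has C5-C2 at 2.38 Å at the transition state. The forecast of 2.55 Å for C5-C2 came out 0.17 Å too long. In the same structure the calculation locates C1-C7 at 2.45 Å. The forecast of 2.25 Å for C1-C7 came out 0.20 Å too short. The product end of the path has C5-C2 at 1.51 Å at the product end of the path and C1-C7 at 1.55 Å.

Bonding comes next, and by bond order is meant the Wiberg bond order in the IAO basis, by charge the IAO charge, at B3LYP-D3(BJ)/def2-SVP. The forming bonds carry a bond order of 0.27 for C5-C2 at the transition state and a bond order of 0.25 for C1-C7. Beside them stand a bond order of 1.65 for C2-C7 and a bond order of 1.44 for N3-C1. Charge shifts between the molecules as well: partner A has given up 0.10 e of charge at the transition state, and partner B has taken up 0.10 e of charge at the transition state. Along the path C5-C2 and C1-C7 change together, and at the transition state, C5-C2 and C1-C7 are about equally far along. The forecast that C1-C7 would be considerably more developed than C5-C2 does not hold. The saddle point has a synchronicity of 0.98 at the transition state. The two forming bonds have made 26% of their change in bond order on average at the transition state. As to the position of the transition state on the path, the blind forecast that the transition state would be early holds: the transition state is early.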